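Notes to self on the rearrangement `Clc1cccc([C:6]#[C:7][CH2:1][O:2][CH:3]=[CH2:4])c1>>Clc1cccc([C:6]([CH2:4][CH:3]=[O:2])=[C:7]=[CH2:1])c1`. Reading the reactant `Clc1cccc([C:6]#[C:7][CH2:1][O:2][CH:3]=[CH2:4])c1` as drawn: C6 is an alkyne carbon that carries the chlorophenyl ring, with the chlorine meta to the point of attachment. C7 is the other alkyne carbon, and it is bonded to the methylene C1. C1 hangs on the ether oxygen O2, and O2 carries a vinyl group, C3 and then the terminal methylene C4. So the chain C4, C3, O2, C1, C7, C6 runs from an alkene end to an alkyne end with an oxygen in the middle.

In the product `Clc1cccc([C:6]([CH2:4][CH:3]=[O:2])=[C:7]=[CH2:1])c1` the ends are joined: C4-C6 forms and O2-C1 breaks. C3-O2 rises to a double bond, which gives the aldehyde, while C4-C3 drops to a single bond. C1-C7 rises to a double bond, and with C7-C6 going from triple to double as drawn, C6, C7 and C1 become an allene. The aryl group stays on C6 throughout. At the saddle point the reacting atoms form a ring of six atoms.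

The saddle point and the minima on both sides were optimised once, and every other level is a single point on those structures. For the conventions: the level is B3LYP-D3(BJ)/def2-SVP in the gas phase and the energies are given in electronic energy, unless something else is named; a barrier is counted from the reactant at its lowest located minimum.

What is open: how high is the barrier, and how does the number differ once the same structures are evaluated at the other levels?

Shifts come before the absolute values, and the levels are taken one family of names after another. To start, set against B3LYP-D3(BJ)/def2-SVP, B3LYP/6-31G(d)//B3LYP-D3(BJ)/def2-SVP raises the barrier, counted from the reactant at its lowest located minimum, by 1.2 kcal/mol, both in electronic energy in the gas phase. Next in line, set against B3LYP-D3(BJ)/def2-SVP, B3LYP-D3(BJ)/def2-TZVP//B3LYP-D3(BJ)/def2-SVP lowers the barrier, counted from the reactant at its lowest located minimum, by 1.5 kcal/mol, both in electronic energy in the gas phase. Turning to the next family, set against B3LYP-D3(BJ)/def2-SVP, ωB97X-D/6-311+G(d,p)//B3LYP-D3(BJ)/def2-SVP raises the barrier, counted from the reactant at its lowest located minimum, by 4.2 kcal/mol, both in electronic energy in the gas phase. For its companion, set against B3LYP-D3(BJ)/def2-SVP, ωB97X-D/def2-SVP//B3LYP-D3(BJ)/def2-SVP raises the barrier, counted from the reactant at its lowest located minimum, by 6.6 kcal/mol, both in electronic energy in the gas phase.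

Now the barriers themselves: the barrier in electronic energy above the reactant at its lowest located minimum in the gas phase, always with the saddle point and the minima on both sides as optimised at B3LYP-D3(BJ)/def2-SVP, comes to 29.5 kcal/mol at B3LYP-D3(BJ)/def2-SVP, 30.8 kcal/mol at B3LYP/6-31G(d), 28.0 kcal/mol at B3LYP-D3(BJ)/def2-TZVP, 30.5 kcal/mol at PBE0-D3(BJ)/def2-TZVP, 33.7 kcal/mol at ωB97X-D/6-311+G(d,p) and 36.2 kcal/mol at ωB97X-D/def2-SVP.

What about the energy between the two sides? To begin, the calculation finds a reaction energy of -21.6 kcal/mol in electronic energy between the separate, relaxed molecules of the two sides at B3LYP-D3(BJ)/def2-SVP in the gas phase. The single point next in line has a reaction energy of -19.7 kcal/mol in electronic energy between the separate, relaxed molecules of the two sides at B3LYP/6-31G(d)//B3LYP-D3(BJ)/def2-SVP in the gas phase. Then comes a reaction energy of -20.9 kcal/mol in electronic energy between the separate, relaxed molecules of the two sides at B3LYP-D3(BJ)/def2-TZVP//B3LYP-D3(BJ)/def2-SVP in the gas phase. The single point after that yields a reaction energy of -21.5 kcal/mol in electronic energy between the separate, relaxed molecules of the two sides at PBE0-D3(BJ)/def2-TZVP//B3LYP-D3(BJ)/def2-SVP in the gas phase. For the remaining pair, the computed values are a reaction energy of -22.5 kcal/mol in electronic energy between the separate, relaxed molecules of the two sides at ωB97X-D/6-311+G(d,p)//B3LYP-D3(BJ)/def2-SVP in the gas phase and a reaction energy of -22.1 kcal/mol in electronic energy between the separate, relaxed molecules of the two sides at ωB97X-D/def2-SVP//B3LYP-D3(BJ)/def2-SVP in the gas phase.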